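`COC(=O)[C:2]1=[C:8](C(F)(F)F)[CH2:3][C:4](=O)[O:9][CH2:7]1`

I start with the ring as drawn. It has six members: C2, C8, C3, C4, O9 and C7. C2 carries the ester group. C8 carries the trifluoromethyl group. C2 and C8 share the ring double bond. So each substituent stands on a carbon of that double bond. C3 is a methylene between C8 and the carbonyl carbon C4. C4 is bonded to the ring oxygen O9. O9 is bonded to the methylene C7, and C7 closes the ring at C2.

I write the step down: `COC(=O)[C:2]1=[C:8](C(F)(F)F)[CH2:3][C:4](=O)[O:9][CH2:7]1>>COC(=O)[C:2]([C:8](C(F)(F)F)=[CH2:3])=[CH2:7].O=[C:4]=[O:9]`. The step drawn here, read from left to right, is a retro-hetero-Diels-Alder loss of carbon dioxide from a 3,6-dihydro-2-pyranone to a diene.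

I do the bookkeeping now. C3-C4 breaks. C7-O9 breaks. C3-C8 rises to a double bond. C2-C7 rises to a double bond. C8-C2 drops to a single bond. O9-C4 rises to a double bond, and that unit leaves as carbon dioxide. The ester group ends up on the new diene at C2, the trifluoromethyl group at C8.

Two questions come next: how high is the climb, and where do the two ends lie? The forecaster judged both groups to be electron poor. It reasoned that neither would make the loss of carbon dioxide dramatically easier. It expected a slow step. On the second question, the forecaster reasoned that the two breaking sigma bonds would be traded for new pi bonds, one of them in carbon dioxide. It expected conjugation in the diene as a further gain. The forecaster concluded that the electronic energy change should be uphill.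

Time for numbers. What follows is electronic energy at ωB97M-V/def2-TZVP on geometries from B3LYP-D3(BJ)/def2-SVP in the gas phase wherever nothing else is named, with each barrier counted from the reactant at its lowest located minimum. The saddle point stands at a barrier in electronic energy above the reactant at its lowest located minimum at ωB97M-V/def2-TZVP//B3LYP-D3(BJ)/def2-SVP in the gas phase that comes to 47.7 kcal/mol. The blind forecast of 40.0 kcal/mol for the barrier in electronic energy above the reactant at its lowest located minimum at ωB97M-V/def2-TZVP//B3LYP-D3(BJ)/def2-SVP in the gas phase lies 7.7 kcal/mol under the calculated value.

That is the bare electronic energy, and I walk on from it one kind of energy at a time. Zero-point energy comes first, and the step has a barrier in electronic energy with zero-point energy above the reactant at its lowest located minimum at ωB97M-V/def2-TZVP//B3LYP-D3(BJ)/def2-SVP in the gas phase that comes to 45.3 kcal/mol. Enthalpy is the next rung, with a barrier in enthalpy above the reactant at its lowest located minimum at ωB97M-V/def2-TZVP//B3LYP-D3(BJ)/def2-SVP in the gas phase that comes to 45.3 kcal/mol.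

The free energy of activation is the free-energy difference between the saddle point and the reactant, the quantity that governs the rate at a given temperature. In the harmonic treatment I have a barrier in free energy (harmonic, 1 atm) above the reactant at its lowest located minimum at ωB97M-V/def2-TZVP//B3LYP-D3(BJ)/def2-SVP in the gas phase that comes to 45.8 kcal/mol. The low modes are the next thing to handle, and here I have a barrier in free energy (low modes after Grimme, 1 atm) above the reactant at its lowest located minimum at ωB97M-V/def2-TZVP//B3LYP-D3(BJ)/def2-SVP in the gas phase that comes to 45.5 kcal/mol. The standard state is the last switch I can turn. The harmonic treatment then brings a barrier in free energy (harmonic, 1 M) above the reactant at its lowest located minimum at ωB97M-V/def2-TZVP//B3LYP-D3(BJ)/def2-SVP in the gas phase that comes to 45.8 kcal/mol. The low modes after Grimme bring a barrier in free energy (low modes after Grimme, 1 M) above the reactant at its lowest located minimum at ωB97M-V/def2-TZVP//B3LYP-D3(BJ)/def2-SVP in the gas phase that comes to 45.5 kcal/mol.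

Now I go to where the step leads. The path has a -2.6 kcal/mol reaction energy in electronic energy between the minima at the two ends of the path at B3LYP-D3(BJ)/def2-SVP in the gas phase. It also has a -3.3 kcal/mol reaction energy in electronic energy between the minima at the two ends of the path at ωB97M-V/def2-TZVP//B3LYP-D3(BJ)/def2-SVP in the gas phase. The two sides show a -0.2 kcal/mol reaction energy in electronic energy between the separate, relaxed molecules of the two sides at ωB97M-V/def2-TZVP//B3LYP-D3(BJ)/def2-SVP in the gas phase. The blind forecast of 9.0 kcal/mol for the reaction energy in electronic energy between the separate, relaxed molecules of the two sides at ωB97M-V/def2-TZVP//B3LYP-D3(BJ)/def2-SVP in the gas phase lies 9.2 kcal/mol over the calculated value.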